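The question: how high is the barrier of this step, how long are the two new bonds at its transition state, and what does that transition state look like?

The forecaster could see the two structures, the bonds that change, the level and the medium, and it could see no number of the calculation. The drawing names the step. As drawn, from left to right, this step is a [2+2] cycloaddition of two ketenes to a 4-alkylidene beta-lactone (the diketene type). Partner A is `O=[C:6]=[CH:3]Cl`, which bears C3 and C6, and partner B is `COC=[C:7]=[O:2]`, which bears O2 and C7. C3 bears the chlorine, and the methoxy group stands on the carbon next to C7. Two bonds form, C3-C7 and C6-O2. C3-C6 drops to a single bond, and C7-O2 drops to a single bond. The product holds a four-membered ring.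

The forecaster reasoned that a ketene's terminal carbon would be its nucleophilic site and its central carbon the electrophilic one. C3 should therefore reach toward C7 first, and the closure of O2 onto C6 should trail. The forecaster thought that O2 would lag because the density it must donate would only build up as C3-C7 developed. It expected C3-C7 to be close to a stretched single bond and C6-O2 to stay long. The forecaster argued that the two cumulenes would have to approach in a crossed arrangement. It reasoned that this approach would cost much of their delocalization, and that this cost would set the height of the barrier. The forecaster concluded that one advanced bond and one hardly formed bond would give a central transition state.

Now the calculation, and the energies come first. Unless something else is named, an energy here is an electronic energy at ωB97M-V/def2-TZVP on geometries from B3LYP-D3(BJ)/def2-SVP in the gas phase, and a barrier is counted from the separated molecules. The step has a reaction energy of -41.4 kcal/mol in electronic energy between the separate, relaxed molecules of the two sides at ωB97M-V/def2-TZVP//B3LYP-D3(BJ)/def2-SVP in the gas phase. To reach the product, the two molecules pass over a 13.9 kcal/mol barrier in electronic energy above the separated molecules at ωB97M-V/def2-TZVP//B3LYP-D3(BJ)/def2-SVP in the gas phase. The blind forecast of 27.0 kcal/mol for the barrier in electronic energy above the separated molecules at ωB97M-V/def2-TZVP//B3LYP-D3(BJ)/def2-SVP in the gas phase was 13.1 kcal/mol too high.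

The saddle point carries a single imaginary frequency of 451i cm-1. The optimised structure has C3-C7 measuring 1.92 Å at the transition state. The forecast of 2.05 Å for C3-C7 was 0.13 Å too long, which counts as a hit. For the closure at the oxygen, the same structure has C6-O2 measuring 2.32 Å. The forecast of 2.35 Å for C6-O2 was 0.03 Å too long, which counts as a hit. The path ends with C3-C7 measuring 1.50 Å at the product end of the path and C6-O2 measuring 1.39 Å. In the motion across the saddle point, C3-C7 makes up 72% of the stretching of the two forming bonds in the imaginary mode, and C6-O2 makes up 28% of the stretching of the two forming bonds in the imaginary mode.

Two further measures describe the saddle point. The charges are IAO charges and the bond orders are of Wiberg's kind, in the IAO basis, at B3LYP-D3(BJ)/def2-SVP. Between the two molecules, partner A has given up 0.30 e of charge at the transition state, and partner B has taken up 0.30 e of charge at the transition state. The new bonds show a bond order of 0.44 for C3-C7 at the transition state and a bond order of 0.14 for C6-O2. Beside them stand a bond order of 1.31 for C3-C6 and a bond order of 1.57 for C7-O2. Put as progress, C3-C7 has made 44% of its change in bond order, and C6-O2 has made 14% of its change in bond order. The calculation assigns the step a synchronicity of 0.47 at the transition state. Along the path the bonds change in one stage, and along the path C3-C7 changes before C6-O2. On average the two forming bonds stand at 29% of their change in bond order at the transition state. The blind forecast that the transition state would be central does not hold: this is an early transition state.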